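Begin with the ring of atoms in which the bonds change, and read it off the reaction as drawn: `C[C:7](C)=[N+:6]=[N-:2].C1COC([C:4]#[CH:8])O1>>C[C:7]1(C)[N:6]=[N:2][C:4](C2OCCO2)=[CH:8]1`. On the left, C7 carries two methyl groups and is joined to N6, and N6 is joined to the terminal N2. On the right, the alkyne brings C4, which bears the ring with two oxygen atoms, and C8, which bears a hydrogen. Which atoms make up the ring? At the saddle point the reacting atoms C7, N6, N2, C4 and C8 form a ring of five atoms. The step drawn here, read from left to right, is a 1,3-dipolar cycloaddition of a diazo compound to an alkyne. What has to happen to the bonds? You can read that from the drawing: C7-C8 forms, N2-C4 forms, and C7-N6 drops to a single bond. The triple bond C4-C8 becomes a double bond.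

Where was this saddle point found? It was optimised at B3LYP-D3(BJ)/def2-SVP, as were the minima on both sides, and every other level you meet here is a single point on those geometries. Two questions are open. How high is the barrier at each level? And how far does the number differ from level to level?

Unless something else is named, barriers are counted from the complex of the two partners and given in electronic energy, in the gas phase, at B3LYP-D3(BJ)/def2-SVP. For the geometry's own level, you have a 14.5 kcal/mol barrier above the complex of the two partners, in electronic energy at B3LYP-D3(BJ)/def2-SVP in the gas phase. Now take the single points in the order of their names, one functional and then the other with its two basis sets. The step here has a 14.6 kcal/mol barrier above the complex of the two partners, in electronic energy at B3LYP/6-31G(d)//B3LYP-D3(BJ)/def2-SVP in the gas phase. What comes next? You get a 15.0 kcal/mol barrier above the complex of the two partners, in electronic energy at M06-2X/6-311+G(d,p)//B3LYP-D3(BJ)/def2-SVP in the gas phase. And the remaining single point? It brings a 16.1 kcal/mol barrier above the complex of the two partners, in electronic energy at M06-2X/def2-TZVP//B3LYP-D3(BJ)/def2-SVP in the gas phase.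

Now turn to the two ends of the path. The geometry's own level gives a reaction energy of -52.0 kcal/mol between the minima at the two ends of the path, in electronic energy at B3LYP-D3(BJ)/def2-SVP in the gas phase. The single points, in the same order, begin with a reaction energy of -53.9 kcal/mol between the minima at the two ends of the path, in electronic energy at B3LYP/6-31G(d)//B3LYP-D3(BJ)/def2-SVP in the gas phase. Then you have a reaction energy of -55.1 kcal/mol between the minima at the two ends of the path, in electronic energy at M06-2X/6-311+G(d,p)//B3LYP-D3(BJ)/def2-SVP in the gas phase. The series closes with a reaction energy of -53.2 kcal/mol between the minima at the two ends of the path, in electronic energy at M06-2X/def2-TZVP//B3LYP-D3(BJ)/def2-SVP in the gas phase.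

Back to the barriers, then, and how far does each single point stand from the geometry's own level? With B3LYP-D3(BJ)/def2-SVP as the reference, B3LYP/6-31G(d)//B3LYP-D3(BJ)/def2-SVP moves the barrier, counted from the complex of the two partners, by no more than 0.1 kcal/mol, in electronic energy in the gas phase: the two values count as about the same. Next, with B3LYP-D3(BJ)/def2-SVP as the reference, M06-2X/6-311+G(d,p)//B3LYP-D3(BJ)/def2-SVP moves the barrier, counted from the complex of the two partners, by no more than 0.5 kcal/mol, in electronic energy in the gas phase: the two values count as about the same. And for the remaining single point, with B3LYP-D3(BJ)/def2-SVP as the reference, M06-2X/def2-TZVP//B3LYP-D3(BJ)/def2-SVP gives a barrier, counted from the complex of the two partners, that is 1.6 kcal/mol higher, in electronic energy in the gas phase.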